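Start with what is drawn. You have the diene `Br[C:7]([CH:5]=[CH2:2])=[CH2:3]` and the aldehyde `FC(F)[CH:4]=[O:9]`, whose carbon C4 carries a difluoromethyl group. Which bonds form? Two of them, C2-C4 and C3-O9, and they close the six-membered ring of the product `FC(F)[C@@H:4]1[CH2:2][CH:5]=[C:7](Br)[CH2:3][O:9]1`. Where does the bromine sit? It stands on C7, an atom that takes part in neither new bond but lies next to C3, which does. Replace it with an ethyl group and you have the second diene, `CC[C:7]([CH:5]=[CH2:2])=[CH2:3]`, with the aldehyde unchanged.

What would you expect from these structures alone? The forecaster reasoned that the difluoromethyl group would make the aldehyde more electrophilic and that it should react fastest with an electron-rich diene. It expected the ethyl group to raise the diene's occupied orbital and to stabilise cation-like character at C7, but it was mistaken about that site: with the aldehyde carbon bonding to C2, such character falls on C5 and C3, the ends of the allyl unit. The forecaster thought bromine would pull electron density out of the diene and make it a poorer partner. The forecaster concluded that the ethyl member should have the lower barrier, and it guessed a gap of the size one substituent on a diene should bring.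

Now for the energies: unless something else is named, barriers are counted from the separated molecules and given in electronic energy, in the gas phase, at ωB97M-V/def2-TZVP//B3LYP-D3(BJ)/def2-SVP. The blind forecast that the ethyl member would have the lower barrier holds: the barrier in electronic energy above the separated molecules at ωB97M-V/def2-TZVP//B3LYP-D3(BJ)/def2-SVP in the gas phase for the ethyl member, 20.1 kcal/mol, is lower than that for the bromo member, 21.3 kcal/mol. As for the size of the gap, the blind forecast of 2.0 kcal/mol for the gap by which the ethyl member would lie below the other, both barriers taken in electronic energy above the separated molecules at ωB97M-V/def2-TZVP//B3LYP-D3(BJ)/def2-SVP in the gas phase, came out 0.8 kcal/mol too large, which counts as a hit. Going from bromine to ethyl on C7, the barrier in electronic energy above the separated molecules at ωB97M-V/def2-TZVP//B3LYP-D3(BJ)/def2-SVP in the gas phase of the ethyl member lies 1.2 kcal/mol below that of the bromo member.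

Now look at each transition state. The substituent stands next to C3. The bond to ask about next is C3-O9. What length does it have? The bromo member has C3-O9 measuring 2.05 Å at the transition state of the bromo member, and the ethyl member has C3-O9 measuring 2.08 Å at the transition state of the ethyl member.

You will also want bond orders here: bond orders are Wiberg bond orders in the IAO basis, at B3LYP-D3(BJ)/def2-SVP. What about C2-C4, and the progress of each new bond? The two members are about the same in the C2-C4 distance, the share of its change in bond order that C2-C4 has made and the share of its change in bond order that C3-O9 has made, all at the transition state.

Where on the path do these saddle points stand? The transition state is early in both members. And where does the step end? The reaction energy in electronic energy between the separate, relaxed molecules of the two sides at ωB97M-V/def2-TZVP//B3LYP-D3(BJ)/def2-SVP in the gas phase for the bromo member, -34.6 kcal/mol, and that for the ethyl member, -34.4 kcal/mol, are about the same.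

One last pair of barriers to set side by side: the barrier in electronic energy above the separated molecules at B3LYP-D3(BJ)/def2-SVP in the gas phase for the ethyl member, 12.5 kcal/mol, is lower than that for the bromo member, 14.4 kcal/mol.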